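`C[N:7]=[N+:9]=[N-:5].C[C:1]([N+](=O)[O-])=[CH2:8]>>C[N:7]1[N:9]=[N:5][CH2:8][C@:1]1(C)[N+](=O)[O-]`

`Clc1cccc([N:7]=[N+:9]=[N-:5])c1.C[C:1]([N+](=O)[O-])=[CH2:8]>>C[C@:1]1([N+](=O)[O-])[N:7](c2cccc(Cl)c2)[N:9]=[N:5][CH2:8]1`

One class holds both reactions shown: taken from left to right as drawn, either one is a 1,3-dipolar cycloaddition of an azide to an alkene.

Both reactions have the same alkene on the left-hand side: C1 carries a methyl group and a nitro group and is double-bonded to the methylene carbon C8. Beside it stands an azide, drawn as the chain N7, N9, N5, with double bonds from N7 to N9 and from N9 to N5, a positive formal charge on N9 and a negative one on N5. The right-hand side of each reaction is a single molecule, built on a five-membered ring of N7, N9, N5, C8 and C1. Two new bonds close that ring: N7-C1 forms, and N5-C8 forms. C1-C8 drops to a single bond, and N7-N9 drops to a single bond. No connection between atoms is lost. The formal charges on N9 and N5 are gone from the right-hand side, and C1 there bears four different groups: N7, C8, the methyl group and the nitro group.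

The one group that differs stands on N7, an atom whose bonds change. In the methyl member it is a methyl group; in the 3-chlorophenyl member it is a benzene ring joined through one ring carbon. N7 bears this group on both sides: on the left beside its double bond to N9, on the right as a ring atom bonded to N9 and C1. The chlorine of the 3-chlorophenyl member stands on the ring carbon meta to the carbon bonded to N7, away from the atoms whose bonds change.

For both members the reaction energy is taken between the separate, relaxed molecules of the two sides, right-hand side less left-hand side; reaction energies are ranked with their signs, the more negative being the lower, and not ranked at 1.0 kcal/mol or less apart; the reaction energies compared are electronic ones, from the single level B3LYP-D3(BJ)/def2-SVP; in the solvent model no structure is relaxed again: reactants and products stand as optimised in the gas phase.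

In the gas phase the reaction energy of the methyl member is -29.8 kcal/mol and that of the 3-chlorophenyl member -26.7 kcal/mol: a difference of 3.1 kcal/mol, and the methyl member lies lower.

Taken in a conductor-like polarizable continuum model of toluene, the reaction energy is -30.1 kcal/mol in the methyl member's case and -26.9 kcal/mol in the 3-chlorophenyl member's; the two differ by 3.2 kcal/mol, with the methyl member the lower.

Run the 3-chlorophenyl member's reaction forwards and the methyl member's backwards, on paper: the energy of that exchange is the 3-chlorophenyl member's reaction energy less the methyl member's.

On going from the gas phase to the conductor-like model of toluene the reaction energy of the methyl member shifts by -0.3 kcal/mol, the one of the 3-chlorophenyl member by -0.2 kcal/mol; that takes the difference from +3.1 kcal/mol to +3.2 kcal/mol: a change of 0.1 kcal/mol.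

For 837 counted pairs from 758 reactions of the class, one reaction energy shifts by 0.5 kcal/mol and a pair's difference by 0.3 kcal/mol (median sizes); in eight pairs out of ten the difference changes by 0.7 kcal/mol at most; a lower member can be named in the gas phase in 574 pairs: in the conductor-like model of toluene the same member is lower in 541, the other in none, and the call is too close in 33; this pair was itself counted for the class.

On a further pair from this class, take the difference in the conductor-like model of toluene to be its value in the gas phase: within 0.7 kcal/mol of that value eight times out of ten; in 541 of the 574 ranked pairs the lower member stays the same; for a single reaction energy the median shift is 0.5 kcal/mol: above a difference's 0.3 kcal/mol, yet under twice that; agreement between the two settings is counted; the accuracy of the continuum model is a separate matter.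

This pair: a change of 0.1 kcal/mol in the difference, within the 0.7 kcal/mol that covers eight pairs in ten; the ranking is the same both times: the methyl member lies lower in the gas phase and in the conductor-like model of toluene.

How often such an estimate holds was counted on some computed cases of the class; for further cases it may hold less often.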